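On seeing `N#C[C:2]1=[CH:4]C[CH:9]=[CH:8]1.CCOC(=O)[C:6]#[CH:7]>>CCOC(=O)[C:6]1=[CH:7][C@@H:9]2C[C@H:4]1[C:2](C#N)=[CH:8]2` the forecaster reasoned that both molecules carried electron-withdrawing groups, and that the pairing would suffer for it. The cyano group on C2 should drain the donor ability of the diene and should push the barrier up. The five-membered ring would hold the diene rigid in the reactive geometry, and the ester-activated alkyne should be a good acceptor. The forecaster inferred a value for the barrier by setting these effects against each other. For the two new bonds the forecaster reasoned from polarization. The ester group should pull density away from the remote alkyne carbon, which would make C7 the electrophilic end. The cyano group should deplete the adjacent end C4 more than the remote end C9, so C9 should be the more nucleophilic end. The forecaster concluded that the contact of C9 with C7 would be the strongest, and that C9-C7 would be the shorter forming bond and C4-C6 the longer one. The reaction was expected to release a fair amount of energy and to meet electronic resistance, so its transition state should be central, neither early nor late.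

The calculation starts from the same drawing. Partner A is `N#C[C:2]1=[CH:4]C[CH:9]=[CH:8]1`, which bears C2, C4, C8 and C9, and partner B is `[CH:7]#[C:6]C(=O)OCC`, which bears C6 and C7. The step drawn here, read from left to right, is a Diels-Alder reaction with an alkyne as the dienophile. Turning an acyl group about its bond to the alkyne carbon can give more than one saddle point, and only one of them is given here, so its barrier is not shown to be the lowest; in a check of twelve reactions of ester and ketone alkynes (b3lyp-d3bj with def2-svp, three starts each, one group turned) two or three were found, the next about as high as the lowest on ten. The cyano group stands on C2, and a methylene carbon links C4 to C9 in the five-membered ring. C6 bears the ester group and C7 bears a hydrogen. Two bonds form, C4-C6 and C9-C7, and the product holds a six-membered ring bridged by the methylene carbon. C2-C8 rises to a double bond, C4-C2 drops to a single bond and C8-C9 drops to a single bond. The triple bond C6-C7 becomes a double bond.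

The path runs in one stage, and the saddle point has a single imaginary frequency of 456i cm-1. Its geometry comes next. The saddle point has C4-C6 at 2.30 Å at the transition state. The forecast of 2.35 Å for C4-C6 turned out 0.05 Å too long, which counts as a hit. The optimised structure also has C9-C7 at 2.16 Å, and on this distance the forecast of 2.15 Å for C9-C7 turned out 0.01 Å too short, which counts as a hit. The finished bonds appear as C4-C6 at 1.54 Å at the product end of the path and C9-C7 at 1.54 Å.

How high is the climb to this saddle point? Here the level is ωB97M-V/def2-TZVP//B3LYP-D3(BJ)/def2-SVP in the gas phase, energies are told in electronic energy and a barrier is measured from the separated molecules, save where something else is named. With the saddle point and the minima on both sides kept as optimised at B3LYP-D3(BJ)/def2-SVP, the barrier in electronic energy above the separated molecules in the gas phase comes to 9.3 kcal/mol at B3LYP-D3(BJ)/def2-SVP, 18.2 kcal/mol at B3LYP/6-31G(d), 8.3 kcal/mol at B3LYP-D3(BJ)/6-31G(d), 16.9 kcal/mol at ωB97X-D/def2-TZVP and 14.8 kcal/mol at ωB97M-V/def2-TZVP. The blind forecast of 22.0 kcal/mol for the barrier in electronic energy above the separated molecules at ωB97M-V/def2-TZVP//B3LYP-D3(BJ)/def2-SVP in the gas phase turned out 7.2 kcal/mol too high. Beyond the saddle point lies the product, with a reaction energy that comes to -43.0 kcal/mol between the separate, relaxed molecules of the two sides, in electronic energy at ωB97M-V/def2-TZVP//B3LYP-D3(BJ)/def2-SVP in the gas phase.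

The climb can be taken apart into the cost of bending each molecule and the interaction between the bent molecules. The 15.5 kcal/mol of electronic energy to distort partner A, the 9.9 kcal/mol of electronic energy to distort partner B and the electronic interaction energy of -16.1 kcal/mol between them add up to the barrier of 9.3 kcal/mol in electronic energy above the separated molecules at B3LYP-D3(BJ)/def2-SVP in the gas phase. The frontier orbitals of the separate molecules are the next question. Partner A brings the HOMO of partner A at -6.8 eV at B3LYP-D3(BJ)/def2-SVP and the LUMO of partner A at -1.7 eV at B3LYP-D3(BJ)/def2-SVP. Partner B brings the HOMO of partner B at -7.8 eV at B3LYP-D3(BJ)/def2-SVP and the LUMO of partner B at -1.4 eV at B3LYP-D3(BJ)/def2-SVP. The gap from the HOMO of partner A to the LUMO of partner B at B3LYP-D3(BJ)/def2-SVP, 5.4 eV, is smaller than the gap from the HOMO of partner B to the LUMO of partner A at B3LYP-D3(BJ)/def2-SVP, 6.0 eV.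

Charges and bond orders remain. The bond orders are of Wiberg's kind, in the IAO basis and the charges are IAO charges, at B3LYP-D3(BJ)/def2-SVP. Partner A has given up 0.10 e of charge at the transition state, and partner B has taken up 0.10 e of charge at the transition state. How far have the bonds come at the saddle point? The two new bonds carry a bond order of 0.28 for C4-C6 at the transition state and a bond order of 0.37 for C9-C7. The ring of partner A shows a bond order of 1.32 for C2-C8, a bond order of 1.41 for C4-C2 and a bond order of 1.45 for C8-C9. The alkyne carbons of partner B share a bond order of 2.43 for C6-C7. C4-C6 has made 28% of its change in bond order, and C9-C7 has made 37% of its change in bond order. The two forming bonds have made 33% of their change in bond order on average. The blind forecast that the transition state would be central does not hold: this is an early transition state.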